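`CCO[C:6]1=[C:8](C)[O:10][C:4](=[O:9])[C:3]1=[O:2]`

One group differs between these two structures, the group on C6: ethoxy in `CCO[C:6]1=[C:8](C)[O:10][C:4](=[O:9])[C:3]1=[O:2]`, trifluoromethyl in `C[C:8]1=[C:6](C(F)(F)F)[C:3](=[O:2])[C:4](=[O:9])[O:10]1`. Everything else is shared: a five-membered ring of C3, C4, O10, C8 and C6, carbonyl oxygens O2 on C3 and O9 on C4, a methyl group on C8, and a double bond between C6 and C8.

The step I am reading takes carbon monoxide out of that ring. C4 leaves with O9, and for that two bonds must break, O10-C4 and C4-C3. What stays behind is an open chain, with C3 and O2 as a ketene on C6 and with C8 and O10 as an acetyl group on C6. On the way, O10-C8 rises to a double bond, C3-C6 rises to a double bond, C4-O9 rises to a triple bond, and C6-C8 drops to a single bond.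

Now place the varied group against those changes. C6 itself forms and breaks no bond; only the order of its two ring bonds changes. It sits next to C3, one end of the breaking bond C4-C3, and next to C8, which carries O10, one end of the breaking bond O10-C4.

That leaves three things open. How high is the barrier with each group? How long is each breaking bond at the transition state? Where does each step end?

For the energies, the level is ωB97M-V/def2-TZVP//B3LYP-D3(BJ)/def2-SVP in the gas phase and the energies are given in electronic energy, unless something else is named; a barrier is counted from the minimum at the reactant end of the path. On the barrier, going from the trifluoromethyl member to the ethoxy member raises the barrier in electronic energy above the minimum at the reactant end of the path at ωB97M-V/def2-TZVP//B3LYP-D3(BJ)/def2-SVP in the gas phase by 4.9 kcal/mol, from 27.6 kcal/mol to 32.5 kcal/mol.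

Now the two transition states, one bond at a time. C3 is the direct neighbour of the group on C6. The bond to ask about next is C4-C3, the one that ties the leaving carbon to that neighbour. C4-C3 at the transition state of the ethoxy member, 2.19 Å, is longer than that bond at the transition state of the trifluoromethyl member, 2.15 Å.

The other breaking bond lies one atom further round the ring from C6, through C8. O10-C4 at the transition state of the trifluoromethyl member, 2.13 Å, is shorter than that bond at the transition state of the ethoxy member, 2.19 Å.

To follow how far the bonds have come, bond orders are Wiberg bond orders in the IAO basis, at B3LYP-D3(BJ)/def2-SVP. As for the place of the saddle point along the path, the transition state is late in both members. On progress and evenness, the two members are about the same in the mean share of their change in bond order that the two breaking bonds have made and the synchronicity, all at the transition state.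

Where do the two paths end? Each finishes at its open-chain ketene plus carbon monoxide, and the reaction energy in electronic energy between the minima at the two ends of the path at ωB97M-V/def2-TZVP//B3LYP-D3(BJ)/def2-SVP in the gas phase for the ethoxy member, 19.6 kcal/mol, is higher than that for the trifluoromethyl member, 11.8 kcal/mol.

Does the O10-C4 distance at the transition state go along with the barrier here?

In this pair the lower barrier in electronic energy above the minimum at the reactant end of the path at ωB97M-V/def2-TZVP//B3LYP-D3(BJ)/def2-SVP in the gas phase goes with the shorter O10-C4 distance at the transition state.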